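`C=C/[CH:7]=[CH:8]\[CH:2]=[CH:3]/[CH2:9]c1ccoc1>>C=C[CH2:7]/[CH:8]=[CH:2]\[CH:3]=[CH:9]\c1ccoc1`

`C=C/[CH:7]=[CH:8]\[CH:2]=[CH:3]/[CH2:9]CC(C)C>>C=C[CH2:7]/[CH:8]=[CH:2]\[CH:3]=[CH:9]\CC(C)C`

Taken from left to right as drawn, each of the two reactions is a [1,5]-sigmatropic hydrogen shift.

Single change between the two structures: the group on C9, a 3-furyl ring (five-membered, with one oxygen, attached through a ring carbon) in the 3-furyl member, an isobutyl chain (attached through its methylene carbon) in the isobutyl member. Left-hand side, both members: an open-chain triene, with a vinyl unit at one end of the chain and C9 at the other, C9 being a saturated carbon that holds H9. Right-hand side, both members: an open chain with three double bonds again, but now C7 is the saturated carbon, holding the former H9 and standing between the vinyl unit and C8. Bonds, alike for both members: the right-hand side has H9-C7, which the left-hand side lacks, and H9-C9 is gone. C9-C3 rises to a double bond, and so does C2-C8. C3-C2 and C8-C7 each drop to a single bond. Where the group sits: directly on C9 on both sides, an atom whose bonds change, and four bonds along the chain from C7.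

Only the level changes; the reaction energies stay electronic and in the gas phase; a reaction energy is, for both members, the difference between the reactant and the product, each at its lowest located minimum, left-hand side subtracted from right-hand side; which member has the lower, that is the more negative, reaction energy is said only for differences above 1.0 kcal/mol; the same structures, those optimised at B3LYP-D3(BJ)/def2-SVP, are used at both levels.

At M06-2X/def2-TZVP the reaction energy of the 3-furyl member is -0.3 kcal/mol and that of the isobutyl member 3.1 kcal/mol; the difference comes to 3.4 kcal/mol, and the lower value belongs to the 3-furyl member.

At ωB97M-V/def2-TZVP the 3-furyl member shows a reaction energy of -0.3 kcal/mol, the isobutyl member one of 2.4 kcal/mol; the difference comes to 2.7 kcal/mol, and the lower value belongs to the 3-furyl member.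

The isobutyl member's reaction energy less the 3-furyl member's equals the energy of an exchange on paper, in which the isobutyl member's reaction runs forwards and the 3-furyl member's backwards.

The 3-furyl member's reaction energy shifts by 0.0 kcal/mol between M06-2X/def2-TZVP and ωB97M-V/def2-TZVP; the isobutyl member's shifts by -0.7 kcal/mol: the difference goes from +3.4 kcal/mol to +2.7 kcal/mol, a change of 0.7 kcal/mol.

From 139 reactions of this class 243 pairs were formed and counted: by size, reaction energies shift by 0.6 kcal/mol in the median and differences change by 0.2 kcal/mol; eight in ten differences change by no more than 0.6 kcal/mol; ranking is possible at M06-2X/def2-TZVP for 125 pairs: at ωB97M-V/def2-TZVP the ranking comes out the same in 118, opposite in none, too close to call in 7; this pair was itself counted for the class.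

In the case of one more pair from this class, take the difference at ωB97M-V/def2-TZVP to be its value at M06-2X/def2-TZVP: within 0.6 kcal/mol of that value eight times out of ten; of the 125 ranked pairs the ranking survives in 118; single reaction energies are shifted at least twice as much, 0.6 kcal/mol against 0.2 kcal/mol in the median; the counts compare one setting with the other and give no verdict on either level.

The rule, applied to this pair, misses by 0.7 kcal/mol, outside the 0.6 kcal/mol allowed; the 3-furyl member stays the lower member, at M06-2X/def2-TZVP and at ωB97M-V/def2-TZVP.

How often such an estimate holds was counted on some computed cases of the class; for further cases it may hold less often.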